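Trust nothing that cannot be read off the drawing, and begin there: `C=C/[CH:9]=[N+:1](/C)[O-:8].CC(=O)OC[C:3]#[C:7]C>>C=C[C@H:9]1[N:1](C)[O:8][C:3](COC(C)=O)=[C:7]1C`. On the left, C9 carries a vinyl group and one hydrogen and stands double-bonded to N1. N1 bears the formal positive charge, a methyl group and O8, and O8 bears the formal negative charge. In the second reactant, C3 and C7 are the two ends of a triple bond. C7 carries a methyl group. C3 carries a methylene group, and that methylene holds the acetate ester through its oxygen.

The step drawn here, read from left to right, is a 1,3-dipolar cycloaddition of a nitrone to an alkyne.

The product as drawn is `C=C[C@@H:9]1[C:7](C)=[C:3](COC(C)=O)[O:8][N:1]1C`. Two new bonds appear in it: C9-C7 forms and O8-C3 forms. That closes a five-membered ring of C9, N1, O8, C3 and C7. C9-N1 drops to a single bond, and C7-C3 is drawn as a double bond on the product side. C9 now carries four different groups. All of this is bookkeeping between two drawings, and two drawings say nothing of the path between them. For that, a sceptic needs the calculation and its terms.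

Throughout, energies are given in electronic energy at B3LYP-D3(BJ)/def2-SVP in the gas phase and a barrier is counted from the complex of the two partners, unless something else is named. Also, the charges are IAO charges and the bond orders are of Wiberg's kind, in the IAO basis.

Take the atoms that the new bonds join: C9 with C7, and O8 with C3. How far apart do they stand near the start of the stretch in which the bonds change?

At 1% of the stretch of the path in which the bonds change, the electronic energy at B3LYP-D3(BJ)/def2-SVP in the gas phase is 10.6 kcal/mol above the complex of the two partners, with C9-C7 at 2.72 Å (bond order 0.04), O8-C3 at 2.44 Å (0.07).

Where, then, does the transition state lie?

The transition state comes at 44% of the stretch of the path in which the bonds change.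

And how high does it stand?

The calculation finds a 21.5 kcal/mol barrier at B3LYP-D3(BJ)/def2-SVP in the gas phase, in electronic energy, above the complex of the two partners. Beside it stands a 22.3 kcal/mol barrier at ωB97M-V/def2-TZVP//B3LYP-D3(BJ)/def2-SVP in the gas phase, in electronic energy, above the complex of the two partners.

Measured by bond order, how far have the forming bonds come at that saddle point?

The two forming bonds have made 34% of their change in bond order at the transition state, on average: by that measure (under 40% early, over 60% late) it is early; where it lies on the way, in per cent of the stretch, is another measure. The path runs in one stage.

The atoms to question next are C9 and O8 once more, each with its partner from the triple bond. What separates C9 from C7, and O8 from C3, at a point beyond the transition state?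

At 74% of the stretch of the path in which the bonds change, the electronic energy at B3LYP-D3(BJ)/def2-SVP in the gas phase is 5.3 kcal/mol above the complex of the two partners, with C9-C7 at 1.81 Å (bond order 0.76), O8-C3 at 1.72 Å (0.74).

The path goes on beyond the point at 74% of that stretch: the energy there is still 35.0 kcal/mol above the minimum at the product end of the path.

The step has a reaction energy of -29.7 kcal/mol at B3LYP-D3(BJ)/def2-SVP in the gas phase, in electronic energy, between the minima at the two ends of the path.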